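A: Start with the reactant as drawn, `O=[N+]([O-])/[CH:6]=[CH:7]\[CH2:8][O:5][CH:3]=[CH2:2]`, every bond still in place. O5 links the vinyl group, C3 and C2, to the methylene C8. C8 is joined to C7, and C7 is double-bonded to C6, the carbon that carries the nitro group.

B: And the product?

A: `O=[N+]([O-])[C@H:6]([CH2:2][CH:3]=[O:5])[CH:7]=[CH2:8]`. C2-C6 forms and O5-C8 breaks. In the drawings C3-O5 rises to a double bond, so an aldehyde appears. C8-C7 rises to a double bond as well. C2-C3 drops to a single bond, and C7-C6 drops to a single bond. C6 keeps its nitro group and becomes a stereocentre.

B: Count the reacting atoms for me.

A: C2, C3, O5, C8, C7, C6. They make a ring of six atoms at the transition state, and the computed shape is a boat.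

B: Then my questions. Where on the path does the transition state lie? How high is it? Does the carbon-oxygen bond go while the carbon-carbon bond closes, or does one of them move on its own schedule?

A: Two conventions before any values. On energies, what follows is electronic energy at B3LYP-D3(BJ)/def2-SVP in the gas phase wherever nothing else is named, with each barrier counted from the minimum at the reactant end of the path. On the bonds, by bond order is meant the Wiberg bond order in the IAO basis.

B: Agreed. Take a point near the reactant end. I want the gap between C2 and C6 and the state of the ether link to C8.

A: In the calculation, at 4% of the stretch of the path in which the bonds change the electronic energy at B3LYP-D3(BJ)/def2-SVP in the gas phase is 19.8 kcal/mol above the minimum at the reactant end of the path, with C2-C6 at 2.71 Å (bond order 0.04), O5-C8 at 1.51 Å (0.86).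

B: Now the top. Where is it?

A: On the computed path the transition state lies at 41% of the stretch of the path in which the bonds change.

B: And the same two contacts there?

A: Look at both once more: at 41% of the stretch of the path in which the bonds change the electronic energy at B3LYP-D3(BJ)/def2-SVP in the gas phase is 34.6 kcal/mol above the minimum at the reactant end of the path, with C2-C6 at 2.39 Å (bond order 0.29), O5-C8 at 1.95 Å (0.40).

B: So that is the height of the step.

A: Yes, the optimised saddle point corresponds to a barrier of 34.6 kcal/mol in electronic energy above the minimum at the reactant end of the path at B3LYP-D3(BJ)/def2-SVP in the gas phase. A single-point energy on the same geometries yields a barrier of 41.6 kcal/mol in electronic energy above the minimum at the reactant end of the path at ωB97M-V/def2-TZVP//B3LYP-D3(BJ)/def2-SVP in the gas phase.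

B: Which of the two bonds has come further at the saddle point?

A: By bond order, at the transition state, C2-C6 is less advanced than O5-C8.

B: Is that only a feature of that one point, or of the whole path?

A: As for the sequence, along the path O5-C8 changes before C2-C6.

B: Can you place each bond's midpoint?

A: For the breaking bond, O5-C8 reaches half of its change at 36% of the stretch of the path in which the bonds change. For the new bond, C2-C6 reaches half of its change at 56% of that stretch.

B: Does that separation split the path into distinct episodes?

A: According to the bond-order profile, along the path the bonds change in one stage.

B: Then finish at the product end. What do the new carbon-carbon bond and the old ether contact look like there, and where does the energy stand?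

A: At the end of the stretch the aldehyde and the terminal alkene are in place: at 100% of the stretch of the path in which the bonds change the electronic energy at B3LYP-D3(BJ)/def2-SVP in the gas phase is 1.3 kcal/mol above the minimum at the reactant end of the path, with C2-C6 at 1.63 Å (bond order 0.92), O5-C8 at 2.44 Å (0.03).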